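`C[C:9](=[O:2])/[CH:8]=[CH:5]\[O:1][C:6](=O)c1ccc(Br)cc1>>C/[C:9]([O:2][C:6](=O)c1ccc(Br)cc1)=[CH:8]/[CH:5]=[O:1]`

`C[C:9](=[O:2])/[CH:8]=[CH:5]\[O:1][CH:6]=O>>C/[C:9]([O:2][CH:6]=O)=[CH:8]/[CH:5]=[O:1]`

The two reactions drawn here belong to one class: read from left to right, each is a 1,5-shift of an acyl group between the two oxygens of an enol ester of a 1,3-dicarbonyl compound.

The single change between the two structures sits on C6: the 4-bromophenyl member has a 4-bromophenyl group there, and the hydrogen member has a hydrogen atom. The rest of the two molecules is drawn alike. Each reactant is an enol ester carrying a methyl ketone. The ketone carbon C9 holds the methyl group and the carbonyl oxygen O2, and it is bonded to C8. C8 is double-bonded to C5, and C5 carries O1, the ester oxygen bonded to the acyl carbon C6. C6 also has its own carbonyl oxygen, which bears no label and takes no part in the drawn bond changes.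

In both members the O2-C6 bond forms and the O1-C6 bond breaks. Along the chain, O2-C9 drops to a single bond, C9-C8 rises to a double bond, C8-C5 drops to a single bond and C5-O1 rises to a double bond. The varied group therefore stands directly on a reacting atom, the carbon that changes its oxygen partner. In the 4-bromophenyl group, the bromine stands para to the link with C6. Each product is an enol ester of the other oxygen: O2 is now the ester oxygen on C9, C9 keeps its methyl group and is double-bonded to C8, and C5 is an aldehyde carbon with O1 as its carbonyl oxygen.

The kind of energy and the medium stay the same throughout: electronic energy, in the gas phase; the zero of both barriers is the reactant at its lowest located minimum; no lower barrier is named where the two lie within 1.0 kcal/mol; the geometries come from B3LYP-D3(BJ)/def2-SVP for both levels.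

At B3LYP-D3(BJ)/def2-SVP the barrier is 19.4 kcal/mol for the 4-bromophenyl member and 14.5 kcal/mol for the hydrogen member; the hydrogen member's is the lower by 4.9 kcal/mol.

The 4-bromophenyl member's barrier stands at 19.2 kcal/mol and the hydrogen member's at 14.5 kcal/mol at B3LYP-D3(BJ)/def2-TZVP: the two lie 4.7 kcal/mol apart, and the hydrogen member has the lower barrier.

Set against B3LYP-D3(BJ)/def2-SVP, B3LYP-D3(BJ)/def2-TZVP moves the 4-bromophenyl member's barrier by -0.2 kcal/mol and the hydrogen member's by 0.0 kcal/mol; the gap, the hydrogen member's barrier less the 4-bromophenyl member's, goes from -4.9 kcal/mol to -4.7 kcal/mol: a move of 0.2 kcal/mol.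

For the 311 pairs counted in this class, which 235 reactions make up, barriers move by 0.3 kcal/mol in the median, gaps by 0.3 kcal/mol, each taken without its sign; in eight of ten pairs the gap moves by 0.7 kcal/mol at most; where the gap is called at B3LYP-D3(BJ)/def2-SVP, in 175 pairs, the order holds at B3LYP-D3(BJ)/def2-TZVP in 144, turns in none and is too close to call in 31; this pair is among those counted.

Should a further pair of this class come up, the gap at B3LYP-D3(BJ)/def2-SVP stands for the gap at B3LYP-D3(BJ)/def2-TZVP, give or take 0.7 kcal/mol in eight cases of ten; a barrier by itself moves by 0.3 kcal/mol in the median, no further than a gap (0.3 kcal/mol); these numbers are on the change of level alone, not on how true either level is.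

This pair's own move of the gap, 0.2 kcal/mol, lies within the 0.7 kcal/mol that covers eight cases of ten; the hydrogen member has the lower barrier at B3LYP-D3(BJ)/def2-SVP and at B3LYP-D3(BJ)/def2-TZVP alike: the order holds.

How often such an estimate holds was counted on some computed cases of the class; for further cases it may hold less often.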